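Hydrogens alone sit on the two carbon ends of the first molecule, `[CH:2]#[N+:3][CH2-:4]`: one on C2 and two on C4. In the second molecule, `FC(F)(F)OC[C:5]#[CH:1]`, C1 ends the triple bond and holds one hydrogen, while C5 carries a methylene group whose oxygen bears a trifluoromethyl group. The whole step is drawn as `[CH:2]#[N+:3][CH2-:4].FC(F)(F)OC[C:5]#[CH:1]>>FC(F)(F)OC[C:5]1=[CH:1][CH2:4][N:3]=[CH:2]1`. The step drawn here, read from left to right, is a 1,3-dipolar cycloaddition of a nitrile ylide to an alkyne.

What is each molecule? The ylide is a chain of three heavy atoms, with N3 in the middle: N3 is joined to C2 by a triple bond and carries a positive formal charge, and C4 carries a negative one. The alkyne is an ether with its triple bond between C5 and C1. The product, `FC(F)(F)OCC1=CCN=C1`, is one neutral molecule with a five-membered ring that holds one nitrogen.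

Which bonds are new, and which are gone? C2-C5 forms, and C4-C1 forms, each joining an end of the ylide to an end of the alkyne. The ring runs C5, C1, C4, N3, C2. C5-C1, triple in the alkyne, is a double bond in the product. No link between two atoms is gone.

What sits on the new ring? C5 is the ring carbon that bears the methylene group, and N3 is doubly bonded to C2.

Each reaction energy is taken between the separate, relaxed molecules of the two sides; the energies are electronic, in the gas phase; one set of geometries, optimised at B3LYP-D3(BJ)/def2-SVP, serves both levels. This step's reaction energy is -89.5 kcal/mol at B3LYP/def2-SVP and -95.1 kcal/mol at B3LYP-D3(BJ)/def2-SVP: a shift of -5.6 kcal/mol. For this class (296 counted steps), the median shift is -7.3 kcal/mol, with eight of ten between -9.4 kcal/mol and -5.8 kcal/mol; this step, one of those counted, lies over that span. Given a further step of the class, the reaction energy at B3LYP-D3(BJ)/def2-SVP is estimated as the one at B3LYP/def2-SVP less 7.3 kcal/mol, usually to within 2.1 kcal/mol, that span's farthest reach from its median; it is the shift's spread that the margin measures: how near either level comes to the true value is another matter. Worked on this step, -89.5 kcal/mol less 7.3 kcal/mol makes -96.8 kcal/mol, where B3LYP-D3(BJ)/def2-SVP gives -95.1 kcal/mol, a gap of 1.7 kcal/mol, inside the margin; since the margin is the span's longer side, a step beyond the end nearer the median can still lie inside it.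

How often such an estimate holds was counted on some computed cases of the class; for further cases it may hold less often.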